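Forecaster's first look at the structures, copied here so these notes stand alone: `CCS[C:9]([O:2][CH2:8][CH:3]=[CH2:6])=[S:1]>>CCS[C:9](=[O:2])[S:1][CH2:6][CH:3]=[CH2:8]`. The forecaster thought the driving force would be strong.

Reading the drawing for myself. On the left, C9 carries the ethylthio group, a double bond to S1 and a single bond to O2. O2 is joined to the allyl chain, which runs C8, C3, C6, with its double bond between C3 and C6. On the right, C9 still carries the ethylthio group, O2 is now the doubly bonded atom, S1 is singly bonded to both C9 and C6, and the chain has its double bond between C3 and C8. So S1-C6 forms and O2-C8 breaks. C9-O2 rises to a double bond, S1-C9 drops to a single bond, C8-C3 rises to a double bond and C3-C6 drops to a single bond.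

The step drawn here, read from left to right, is a concerted [3,3] rearrangement of an O-allylic thiono compound to the S-allylic thiolo compound.

The reacting atoms O2, C9, S1, C6, C3 and C8 form a ring of six atoms at the transition state. This path is the boat one: those six atoms lie roughly as in the boat form of cyclohexane, not as in its chair form.

Back to the forecaster's line of thought. The forecaster reasoned that a carbon-oxygen double bond would be much more stable than a carbon-sulfur double bond. The forecaster judged that the new carbon-sulfur single bond would come at the expense of a weakened carbon-oxygen single bond. The forecaster concluded that the step would release plenty of energy, and that the transition state should be reached early. An early transition state should leave O2-C8 moderately stretched, and it should leave S1-C6 still long. The forecaster reasoned that sulfur would be large and polarizable, and that its bond to C6 would start to form at a considerable distance.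

For the height of the climb, the forecaster assumed a chair path as the base. The forecaster argued that a boat fold would give up the staggering of a chair, and that this should cost a penalty. The estimate should then come from adding that penalty to a chair value. The ethylthio group on C9 was thought to change little.

Now the calculation, bond by bond, with the breaking one to begin with. This bond comes in with an O2-C8 distance of 1.45 Å at the reactant end of the path. The optimised structure then has an O2-C8 distance of 1.92 Å at the transition state. The forecast of 2.05 Å for O2-C8 came out 0.13 Å too long, which counts as a hit.

The forming bond has an S1-C6 distance of 1.84 Å at the product end of the path as its target. On its way there the calculation finds an S1-C6 distance of 2.58 Å at the transition state. The forecast of 2.55 Å for S1-C6 came out 0.03 Å too short, which counts as a hit.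

Next, how far the bonding has come. The charges are IAO charges and the bond orders are of Wiberg's kind, in the IAO basis, at B3LYP-D3(BJ)/def2-SVP. The two drawn bonds carry an S1-C6 bond order of 0.31 at the transition state and an O2-C8 bond order of 0.41. Around C9 the ring has a C9-O2 bond order of 1.45 and an S1-C9 bond order of 1.36. The allyl chain carries a C8-C3 bond order of 1.36 and a C3-C6 bond order of 1.55. S1-C6 has covered 31% of the way to its product bond order. O2-C8 has covered 54% of the way to its product bond order. On average the two forming and breaking bonds stand at 43% of their change in bond order. O2-C8 is further along than S1-C6 at the transition state. The blind forecast that the transition state would be early does not hold: this is a central transition state. Along the path the bonds change in one stage.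

Charges go in pairs, each atom at both points. The oxygen shows a charge of -0.30 e on O2 at the reactant end of the path and then a charge of -0.38 e on O2 at the transition state. The sulfur shows a charge of -0.20 e on S1 at the reactant end of the path and then a charge of -0.19 e on S1 at the transition state. At the allyl ends, the calculation has a charge of -0.05 e on C8 at the reactant end of the path and then a charge of -0.08 e on C8 at the transition state. The other end has a charge of -0.26 e on C6 at the reactant end of the path and then a charge of -0.18 e on C6 at the transition state.

Energies stay for the end of these notes. Unless something else is named, an energy here is an electronic energy at ωB97M-V/def2-TZVP on geometries from B3LYP-D3(BJ)/def2-SVP in the gas phase, and a barrier is counted from the reactant at its lowest located minimum. Across the whole step the calculation has a reaction energy in electronic energy between the separate, relaxed molecules of the two sides at ωB97M-V/def2-TZVP//B3LYP-D3(BJ)/def2-SVP in the gas phase that comes to -14.9 kcal/mol. The climb comes out as a barrier of 31.2 kcal/mol in electronic energy above the reactant at its lowest located minimum at ωB97M-V/def2-TZVP//B3LYP-D3(BJ)/def2-SVP in the gas phase. The blind forecast of 31.0 kcal/mol for the barrier in electronic energy above the reactant at its lowest located minimum at ωB97M-V/def2-TZVP//B3LYP-D3(BJ)/def2-SVP in the gas phase came out 0.2 kcal/mol too low, which counts as a hit.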